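How far does the barrier of this step shift between two kinds of calculation, and what should I allow for on a next step of the same class?

Start with the alkyne `C[C:8]#[C:3]c1ccco1`, whose two triple-bonded carbons are C3 and C8. C8 carries a methyl group, and C3 carries a furan ring, attached through the ring carbon next to the furan oxygen. The partner is nitrous oxide, `[N-:5]=[N+:7]=[O:1]`, a chain of three atoms: the end nitrogen N5 with a formal negative charge, the middle nitrogen N7 with a formal positive charge, and the oxygen O1 at the other end. With labels, the reaction reads `[N-:5]=[N+:7]=[O:1].C[C:8]#[C:3]c1ccco1>>C[c:8]1[n:5][n:7][o:1][c:3]1-c1ccco1`. The step drawn here, read from left to right, is a 1,3-dipolar cycloaddition of nitrous oxide to an alkyne.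

Two bonds form: O1-C3 joins the oxygen end to the furan-bearing carbon, and N5-C8 joins the end nitrogen to the methyl-bearing carbon. O1-N7, a double bond in nitrous oxide, drops to a single bond. C3-C8, a triple bond in the alkyne, becomes a bond of the new five-membered ring, whose atoms are O1, N7, N5, C8 and C3. In that ring, C3 now bears the oxygen and the furan ring, and C8 bears the nitrogen and the methyl group.

Both barriers are electronic energies in the gas phase, counted from the separated molecules, on geometries from B3LYP-D3(BJ)/def2-SVP. -3.4 kcal/mol: by so much this step's barrier moves from M06-2X/def2-TZVP, 33.9 kcal/mol, to ωB97M-V/def2-TZVP, 30.5 kcal/mol. Eight of ten of the 119 steps of its class computed alike show a move between -3.5 kcal/mol and -3.0 kcal/mol, with a median of -3.2 kcal/mol: this step lies inside that span. The ωB97M-V/def2-TZVP barrier of a next step computed alike is estimated from its M06-2X/def2-TZVP barrier by adding the class's median, and 0.3 kcal/mol is the allowance: no fewer than eight of ten counted steps lay within the allowance. This step's own barriers, 33.9 kcal/mol at M06-2X/def2-TZVP and 30.5 kcal/mol at ωB97M-V/def2-TZVP, differ by 3.4 kcal/mol; once the median is added the distance is 0.2 kcal/mol (the sum: 30.7 kcal/mol): within the allowance. This step is one of the 119 steps counted.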